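`CC[C@H]1[C@H]([N+](=O)[O-])[C@H:1]2[CH:5]=[N:8][C@@H:4]1[N:3]=[N:2]2`

The nitro group sits on the carbon next to C1, and the ethyl group sits on the carbon next to C4. C1 and C4 each carry one hydrogen and no group of their own. They are the bridgeheads of a cage with three bridges: the azo pair N2 and N3, the pair C5 and N8 joined by a double bond, and the two carbons that hold the nitro and ethyl groups.

Drawn in full, the step is `CC[C@H]1[C@H]([N+](=O)[O-])[C@H:1]2[CH:5]=[N:8][C@@H:4]1[N:3]=[N:2]2>>CC[C@H]1[C@H]([N+](=O)[O-])[CH:1]=[CH:5][N:8]=[CH:4]1.[N:2]#[N:3]`. The step drawn here, read from left to right, is a retro-Diels-Alder loss of dinitrogen from the bridged adduct of an azine and an alkene or allene.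

Two bonds break, C1-N2 and N3-C4. C1-C5 rises to a double bond, C4-N8 rises to a double bond, and N8-C5 drops to a single bond. N2-N3 rises to a triple bond and leaves as dinitrogen. What stays behind is a six-membered ring with one nitrogen, and its two saturated carbons still hold the nitro and ethyl groups.

The forecaster reasoned that losing dinitrogen should release a great deal of energy. It reasoned that a weak nitrogen-nitrogen double bond and two carbon-nitrogen single bonds would give way to a triple bond and a conjugated ring. The forecaster expected a smaller gain than from a ring with no saturated carbons left. Even so, the step should run strongly downhill.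

For the barrier, the forecaster pictured both bonds breaking in one pericyclic motion. It reasoned that the imine bridge would supply the electrons for this motion. Avoiding a diradical should keep the climb below that of a saturated azo cage. The forecaster thought the ethyl and nitro groups would have only a weak effect, with the nitro group perhaps lowering the barrier slightly.

For the energies of this step, unless the sentence names something else, read every energy as electronic energy at ωB97M-V/def2-TZVP on geometries from B3LYP-D3(BJ)/def2-SVP in the gas phase and every barrier as measured from the reactant at its lowest located minimum. The climb from the cage to the saddle point comes out as a 9.7 kcal/mol barrier in electronic energy above the reactant at its lowest located minimum at ωB97M-V/def2-TZVP//B3LYP-D3(BJ)/def2-SVP in the gas phase. The blind forecast of 24.0 kcal/mol for the barrier in electronic energy above the reactant at its lowest located minimum at ωB97M-V/def2-TZVP//B3LYP-D3(BJ)/def2-SVP in the gas phase lies 14.3 kcal/mol over the calculated value.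

Where does the count start? The reactant here is a single molecule, and the calculation also counts from the end of the path, with a 9.7 kcal/mol barrier in electronic energy above the minimum at the reactant end of the path at ωB97M-V/def2-TZVP//B3LYP-D3(BJ)/def2-SVP in the gas phase.

Next comes the level of theory. The barrier in electronic energy above the reactant at its lowest located minimum in the gas phase, always with the saddle point and the minima on both sides as optimised at B3LYP-D3(BJ)/def2-SVP, comes to 6.6 kcal/mol at B3LYP-D3(BJ)/def2-SVP, 10.0 kcal/mol at PBE0-D3(BJ)/def2-SVP, 10.0 kcal/mol at ωB97X-D/def2-TZVP and 9.7 kcal/mol at ωB97M-V/def2-TZVP. Set against the level of the geometry, from B3LYP-D3(BJ)/def2-SVP to PBE0-D3(BJ)/def2-SVP//B3LYP-D3(BJ)/def2-SVP the barrier, counted from the reactant at its lowest located minimum, rises by 3.4 kcal/mol; both barriers are in electronic energy in the gas phase. The second hybrid tells its own part: from B3LYP-D3(BJ)/def2-SVP to ωB97X-D/def2-TZVP//B3LYP-D3(BJ)/def2-SVP the barrier, counted from the reactant at its lowest located minimum, rises by 3.4 kcal/mol; both barriers are in electronic energy in the gas phase.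

Now to where the step leads. The step delivers a reaction energy of -36.7 kcal/mol in electronic energy between the minima at the two ends of the path at ωB97M-V/def2-TZVP//B3LYP-D3(BJ)/def2-SVP in the gas phase. The calculation also has a reaction energy of -35.0 kcal/mol in electronic energy between the minima at the two ends of the path at B3LYP-D3(BJ)/def2-SVP in the gas phase. The products come to a reaction energy of -34.8 kcal/mol in electronic energy between the separate, relaxed molecules of the two sides at ωB97M-V/def2-TZVP//B3LYP-D3(BJ)/def2-SVP in the gas phase. The blind forecast of -38.0 kcal/mol for the reaction energy in electronic energy between the separate, relaxed molecules of the two sides at ωB97M-V/def2-TZVP//B3LYP-D3(BJ)/def2-SVP in the gas phase lies 3.2 kcal/mol under the calculated value.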